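For the step drawn below, how high is the barrier and where does the step come to rest?

The step as drawn is `C(c1oc2cc(OC)c(cc2c1)OC)(C[CH:6]CC)=O.COC([CH:9]=[CH2:3])=O>>c12cc(C(C[C@H:6]([CH2:3][CH:9]C(OC)=O)CC)=O)oc2cc(c(OC)c1)OC`.

The drawing shows an attack of a carbon radical on an alkene that bears an acceptor group.

In the substrate, C6 is the radical carbon; it bears a hydrogen, an ethyl group and a methylene group, and that methylene group is joined to a ketone carbonyl whose other neighbour is a furan ring fused to a benzene ring with two methoxy groups. In the methyl acrylate, C3 is the terminal methylene carbon of the double bond C3-C9, and C9 bears the ester group. The drawing shows one bond forming, C6-C3, and none breaking, while C3-C9 becomes single. In the product, C9 is the radical carbon, bonded to C3 and to the ester group, and C6 has become a stereocentre.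

How close are C6 and C3 in the transition state, and how far does C3-C9 stand there from its length on either side? The transition state shows C6-C3 measuring 2.32 Å in the transition state and C3-C9 at 1.35 Å at the saddle. The double bond of the methyl acrylate has a C3-C9 separation of 1.33 Å at the reactant end. The single bond of the product has C3-C9 of length 1.48 Å at the product end, and the new bond there has C6-C3 of length 1.54 Å at the path's product end.

Now the energy: gas-phase electronic energy is meant, counted from the complex of the two partners. The source of both geometries and energies is OrbMol v2, which is a neural network potential. This addition has a barrier that comes to 3.4 kcal/mol. The step as a whole comes out with a reaction energy of -27.8 kcal/mol from one end of the path to the other. The barrier is counted from a single arrangement and conformer of the partners, and a lower one may exist. The potential was trained to match ωB97M-V with def2-TZVPD.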